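Hydrogen member: `[CH:3]#[N+:5][CH2-:2].C[C:8]#[C:9]c1ccc(F)cc1>>C[C:8]1=[C:9](c2ccc(F)cc2)[CH:3]=[N:5][CH2:2]1`

Methyl member: `C[C:3]#[N+:5][CH2-:2].C[C:8]#[C:9]c1ccc(F)cc1>>C[C:3]1=[N:5][CH2:2][C:8](C)=[C:9]1c1ccc(F)cc1`

The two reactions drawn here belong to one class: read from left to right, each is a 1,3-dipolar cycloaddition of a nitrile ylide to an alkyne.

Same in both members: the alkyne, with its triple bond between C8 and C9, a methyl group on C8, and on C9 a phenyl ring that carries fluorine at the para position. Same too is the ylide's core: C3 triple-bonded to N5, and N5 joined to the methylene end C2. N5 bears the formal positive charge and C2 the formal negative one.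

Two bonds form in each reaction: C3-C9 and C2-C8. No bond is drawn as breaking. C9-C8 drops to a double bond. Each product is a neutral five-membered ring with one nitrogen. Going round that ring: C2, N5, C3, C9, C8, with double bonds between C3 and N5 and between C8 and C9, and C2 now a ring methylene.

The one change is the group on C3: a hydrogen in the hydrogen member, a methyl group in the methyl member. It sits directly on a reacting atom: C3 is one end of the new bond C3-C9. The group stays on C3 in the product. The methyl group on C8 is a separate one, present in both members.

Either member's barrier starts from the separated molecules; each structure is the one optimised at B3LYP-D3(BJ)/def2-SVP, whatever the level of its energy; the numbers compared are electronic energies in the gas phase; at 1.0 kcal/mol or less a gap counts as too close to call.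

At B3LYP-D3(BJ)/def2-SVP the barrier is 10.0 kcal/mol for the hydrogen member and 6.9 kcal/mol for the methyl member: the methyl member has the lower barrier, by 3.1 kcal/mol.

The hydrogen member's barrier stands at 11.4 kcal/mol and the methyl member's at 8.7 kcal/mol at B3LYP-D3(BJ)/def2-TZVP, a gap of 2.7 kcal/mol with the methyl member as the lower.

From B3LYP-D3(BJ)/def2-SVP to B3LYP-D3(BJ)/def2-TZVP the hydrogen member's barrier moves by +1.4 kcal/mol and the methyl member's by +1.8 kcal/mol; the gap between the two, counted as the methyl member's barrier less the hydrogen member's, changes from -3.1 kcal/mol to -2.7 kcal/mol, by 0.4 kcal/mol.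

For the 164 pairs counted in this class, which 191 reactions make up, by size, the median move is 1.6 kcal/mol for a barrier and 0.2 kcal/mol for a gap, and eight gaps of ten move by 0.6 kcal/mol or less; where the gap is called at B3LYP-D3(BJ)/def2-SVP, in 113 pairs, the order holds at B3LYP-D3(BJ)/def2-TZVP in 101, turns in none and is too close to call in 12; the count takes in this pair too.

As for a further pair of this class, take the gap at B3LYP-D3(BJ)/def2-SVP as the estimate of the gap at B3LYP-D3(BJ)/def2-TZVP, usually to within 0.6 kcal/mol; a single barrier is another matter: its median move, 1.6 kcal/mol, is at least twice the gap's, 0.2 kcal/mol; none of these numbers says how accurate either level is.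

This pair's gap moves by 0.4 kcal/mol, within the allowance of 0.6 kcal/mol; the pair's order holds: the methyl member has the lower barrier at B3LYP-D3(BJ)/def2-SVP and at B3LYP-D3(BJ)/def2-TZVP.

How often such an estimate holds was counted on some computed cases of the class; for further cases it may hold less often.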